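`COc1ccc([N:3]=[N+:2]=[N-:1])cc1.C/[CH:4]=[CH:7]/C=O`

Two bonds have to be made: N3-C7 forms, and N1-C4 forms. Nothing is marked as breaking. I have `COc1ccc([N:3]=[N+:2]=[N-:1])cc1` as one reactant, with its three nitrogens in a row, N3 on the aryl ring and N1 at the open end. I have `C/[CH:4]=[CH:7]/C=O` as the other, with C4 carrying the methyl group and C7 carrying the aldehyde group. The product is `COc1ccc([N:3]2[N:2]=[N:1][C@@H:4](C)[C@@H:7]2C=O)cc1`. So N3 ends up on the carbon with the aldehyde group, and N1 on the carbon with the methyl group. C7-C4 drops to a single bond, and so does N3-N2. In the drawn product, two nitrogens keep a double bond between them and the new ring counts five members.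

At the saddle point the reacting atoms form a ring of five atoms, and the aldehyde's carbonyl group is s-trans to the reacting C7-C4 double bond. The geometry was found at B3LYP-D3(BJ)/def2-SVP. Every other level here is a single point on the saddle point and the minima found there.

Now I need an energy, and a convention comes with it: energies are given in electronic energy at B3LYP-D3(BJ)/def2-SVP in the gas phase, unless something else is named, and a barrier is counted from the separated molecules. How high is the barrier, and how does the number differ when I name another level?

I start with the dispersion term: at B3LYP-D3(BJ)/def2-SVP, in electronic energy, the D3(BJ) dispersion term lowers the barrier, counted from the separated molecules, by 7.8 kcal/mol. Next I keep that name and take the other basis set: going from B3LYP-D3(BJ)/def2-SVP to B3LYP-D3(BJ)/def2-TZVP//B3LYP-D3(BJ)/def2-SVP, in electronic energy in the gas phase, raises the barrier, counted from the separated molecules, by 4.4 kcal/mol. Then another functional name on the starting basis set: going from B3LYP-D3(BJ)/def2-SVP to PBE0-D3(BJ)/def2-SVP//B3LYP-D3(BJ)/def2-SVP, in electronic energy in the gas phase, moves the barrier, counted from the separated molecules, by 0.4 kcal/mol, which counts as about the same. On to the next one: going from B3LYP-D3(BJ)/def2-SVP to ωB97X-D/def2-SVP//B3LYP-D3(BJ)/def2-SVP, in electronic energy in the gas phase, raises the barrier, counted from the separated molecules, by 4.2 kcal/mol. And the remaining level: going from B3LYP-D3(BJ)/def2-SVP to ωB97M-V/def2-TZVP//B3LYP-D3(BJ)/def2-SVP, in electronic energy in the gas phase, raises the barrier, counted from the separated molecules, by 6.4 kcal/mol.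

Those are the shifts. What are the barriers themselves? My starting number is a 12.8 kcal/mol barrier in electronic energy above the separated molecules at B3LYP-D3(BJ)/def2-SVP in the gas phase. With the dispersion term left out, I write down a 20.6 kcal/mol barrier in electronic energy above the separated molecules at B3LYP/def2-SVP//B3LYP-D3(BJ)/def2-SVP in the gas phase. The calculation then has a 17.1 kcal/mol barrier in electronic energy above the separated molecules at B3LYP-D3(BJ)/def2-TZVP//B3LYP-D3(BJ)/def2-SVP in the gas phase. I note next a 12.4 kcal/mol barrier in electronic energy above the separated molecules at PBE0-D3(BJ)/def2-SVP//B3LYP-D3(BJ)/def2-SVP in the gas phase. After that stands a 16.9 kcal/mol barrier in electronic energy above the separated molecules at ωB97X-D/def2-SVP//B3LYP-D3(BJ)/def2-SVP in the gas phase. The list closes with a 19.1 kcal/mol barrier in electronic energy above the separated molecules at ωB97M-V/def2-TZVP//B3LYP-D3(BJ)/def2-SVP in the gas phase.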